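Student: In the step `CCC(=O)[C@@H:2]([CH:1]=[CH2:6])[O:9][C:4]#[N:5]>>CCC(=O)/[CH:2]=[CH:1]\[CH2:6][N:5]=[C:4]=[O:9]`, where along the path does the transition state lie, and how do the changing bonds share the work?

Tutor: Start with what the drawing of `CCC(=O)[C@@H:2]([CH:1]=[CH2:6])[O:9][C:4]#[N:5]` tells you. C2 is a stereocentre that carries three groups worth naming: the propanoyl group, the vinyl group made of C1 and C6, and the cyanate group, which is attached through O9. Behind O9 come C4 and then N5, the free end of the cyanate. In `CCC(=O)/[CH:2]=[CH:1]\[CH2:6][N:5]=[C:4]=[O:9]` the nitrogen end is attached to the carbon chain and the oxygen end is free. O9-C2 breaks and N5-C6 forms. C2-C1 rises to a double bond, C1-C6 drops to a single bond, C4-O9 rises to a double bond, and the triple bond N5-C4 is drawn as a double bond in the isocyanate. The new double bond stands next to the ketone, with the cis arrangement drawn. At the transition state the reacting atoms C2, C1, C6, N5, C4 and O9 form a ring of six atoms, with the ketone's carbonyl group s-cis to the forming C2-C1 double bond.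

Now to what somebody would expect who has only these drawings. The forecaster reasoned that the new alkene conjugates with the ketone and that the isocyanate should be the more stable partner of the cyanate. With that pull toward the product, the forecaster expected an early transition state. The forecaster judged the carbon-oxygen bond to be the weaker of the two, and it reasoned that an oxygen leaving from a carbon next to a carbonyl group would polarise the transition state. The stretch of O9-C2 was therefore expected to run ahead of the closing of N5-C6. Both changes should still belong to one stage, with no intermediate expected. For the barrier, the forecaster thought that such shifts are usually easy, that the s-cis shape should cost something extra, and that the ketone would offset part of this cost.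

Before any number, two conventions. For the energies, the level is B3LYP-D3(BJ)/def2-SVP in the gas phase and the energies are given in electronic energy, unless something else is named; a barrier is counted from the minimum at the reactant end of the path. For the bonds, the bond orders are of Wiberg's kind, in the IAO basis and the charges are IAO charges.

The shape of the path is settled quickly: the blind forecast that the path would run in one stage holds: the path has a single stage. The top of that single climb is an 11.8 kcal/mol barrier in electronic energy above the minimum at the reactant end of the path at B3LYP-D3(BJ)/def2-SVP in the gas phase. On the same geometries, the second method yields an 18.0 kcal/mol barrier in electronic energy above the minimum at the reactant end of the path at ωB97M-V/def2-TZVP//B3LYP-D3(BJ)/def2-SVP in the gas phase. As to the height, the blind forecast of 26.0 kcal/mol for the barrier in electronic energy above the minimum at the reactant end of the path at B3LYP-D3(BJ)/def2-SVP in the gas phase lies 14.2 kcal/mol over the calculated value. Concerning the place of the summit, the blind forecast that the transition state would be early holds: judged by how far the bond changes have come, the transition state is early.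

Now walk past the summit and look at both ends of the six-atom ring, the oxygen end at C2 and the nitrogen end at C6: 51% into the stretch of the path in which the bonds change, the electronic energy at B3LYP-D3(BJ)/def2-SVP in the gas phase stands at 9.0 kcal/mol above the minimum at the reactant end of the path; N5-C6 is 2.30 Å long (bond order 0.31), O9-C2 is 2.22 Å long (0.18). Set the two bond orders there side by side. The blind forecast that O9-C2 would change before N5-C6 along the path holds: along the path O9-C2 changes before N5-C6.

What remains is the end of the stretch, where you look at the same two contacts once again: 100% into the stretch of the path in which the bonds change, the electronic energy at B3LYP-D3(BJ)/def2-SVP in the gas phase stands at 22.5 kcal/mol below the minimum at the reactant end of the path; N5-C6 is 1.52 Å long (bond order 0.89), O9-C2 is 2.73 Å long (0.01).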